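Exam question: follow the step `CCC(=O)[N-:5][N+:1](C)=[CH2:6].C[CH:7]=[CH2:8]>>CCC(=O)[N:5]1[N:1](C)[CH2:6][C@@H:7](C)[CH2:8]1` along its path, say where the transition state lies, and give the height of its barrier.

C6-C7 and N5-C8 are the two bonds that have to be made. No bond breaks outright: C6-N1 drops to a single bond, and C7-C8 drops to a single bond. The step drawn here, read from left to right, is a 1,3-dipolar cycloaddition of an azomethine imine to an alkene.

The azomethine imine is `CCC(=O)[N-:5][N+:1](C)=[CH2:6]`. Its N5 bears the formal negative charge and is bonded to a carbonyl carbon that carries an ethyl group. N1 bears the formal positive charge and a methyl group; it is bonded to N5 and, by the double bond, to the methylene end C6. The alkene is `C[CH:7]=[CH2:8]`: C7 carries a methyl group, and C8 is its methylene end. In the product C6 is bonded to C7, and N5 to C8, while the methyl groups stay on C7 and N1. The product is `CCC(=O)N1C[C@H](C)CN1C`, which holds a ring of five atoms, two of them nitrogens bonded to each other. The transition state of this step has the endo shape.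

The drawing leaves open how the energy runs between these structures. Throughout, energies are given in electronic energy at B3LYP-D3(BJ)/def2-SVP in the gas phase and a barrier is counted from the complex of the two partners, unless something else is named. Likewise, by bond order is meant the Wiberg bond order in the IAO basis, by charge the IAO charge.

Look at the pairs C6 and C7, and N5 and C8, on the climb: at 26% of the stretch of the path in which the bonds change, the electronic energy at B3LYP-D3(BJ)/def2-SVP in the gas phase is 7.7 kcal/mol above the complex of the two partners, with C6-C7 at 2.51 Å (bond order 0.14), N5-C8 at 2.44 Å (0.14).

Where does the transition state lie? The transition state comes at 45% of the stretch of the path in which the bonds change.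

What do C6-C7 and N5-C8 look like there? At 45% of the stretch of the path in which the bonds change, the electronic energy at B3LYP-D3(BJ)/def2-SVP in the gas phase is 10.3 kcal/mol above the complex of the two partners, with C6-C7 at 2.22 Å (bond order 0.35), N5-C8 at 2.28 Å (0.29).

How high is the barrier? The calculation gives a 10.3 kcal/mol barrier at B3LYP-D3(BJ)/def2-SVP in the gas phase, in electronic energy, above the complex of the two partners. Beside it stands a 14.4 kcal/mol barrier at ωB97M-V/def2-TZVP//B3LYP-D3(BJ)/def2-SVP in the gas phase, in electronic energy, above the complex of the two partners.

How far have the bond changes come at the transition state? Judged by how far the bond changes have come at the transition state, 32% on average (under 40% early, over 60% late), the transition state is early; the per cent of the stretch says where it lies on the way, which is another measure. Along the path the bonds change in one stage.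

Turning to C6-C7 and N5-C8 once more, at 97% of the stretch of the path in which the bonds change, the electronic energy at B3LYP-D3(BJ)/def2-SVP in the gas phase is 25.5 kcal/mol below the complex of the two partners, with C6-C7 at 1.58 Å (bond order 0.95), N5-C8 at 1.68 Å (0.87).

The path goes on beyond the point at 97% of that stretch: the energy there is still 13.2 kcal/mol above the minimum at the product end of the path. The whole step has a -38.7 kcal/mol reaction energy at B3LYP-D3(BJ)/def2-SVP in the gas phase, in electronic energy, between the minima at the two ends of the path.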